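The forecaster's first look falls on this one line: `Clc1cccc([C:6]2=[CH:9][C@H:1]3[CH:10]=[CH:11][C@@H:8]2[CH2:4][CH2:3]3)c1>>Clc1cccc(-[c:6]2[cH:9][cH:1][cH:10][cH:11][cH:8]2)c1.[CH2:4]=[CH2:3]`. As drawn, from left to right, this step is a retro-Diels-Alder loss of an alkene from a bicyclooctadiene to an arene. What can be read off before anything else? Three bridges join the bridgeheads C1 and C8: C9 and C6, then C10 and C11, then C3 and C4. Two of these bridges carry a double bond, C6=C9 and C10=C11, and the chlorophenyl ring hangs on C6, which is bonded directly to C8. The third bridge is saturated. Two bonds break, C1-C3 and C8-C4, and C4-C3 rises to a double bond, so C3 and C4 leave as `C=C`. The six carbons left behind make up the new arene ring of `Clc1cccc(-c2ccccc2)c1`.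

What needs answering next? How high the barrier is, how long the two breaking bonds are at the top, and where on the path the top lies. The forecaster reasoned that the loss of a small molecule and the gain of an arene ring should make the step strongly exergonic. It concluded that the transition state should therefore be early, with the breaking bonds only moderately stretched and the new ring not yet complete. The forecaster reasoned that the barrier should arise from a mismatch: the stabilisation of the new ring would be only partly available at the top, while the two single bonds would already be weakened. The forecaster argued, mistakenly, that breaking C8-C4 should develop character at C8 that could spread through C6 into the chlorophenyl ring; in fact that ring sits on the middle carbon of the allyl unit from C8 to C9, where such character does not spread. It reasoned, again mistakenly, that C1 would have no such extra help, though it is character at C1 that can reach the chlorophenyl ring, by way of the C6=C9 double bond. The forecaster concluded that C8-C4 should be the longer, more advanced bond, and that C1-C3 should trail it slightly.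

Each of these claims can be put to the test, but a height means nothing until its terms are fixed: energies are given in free energy (low modes after Grimme, 1 M) at PBE0-D3(BJ)/def2-SVP//B3LYP-D3(BJ)/def2-SVP in the gas phase, unless something else is named, and a barrier is counted from the reactant at its lowest located minimum. How high, then, is the climb from the bicycle to the saddle point? The calculation gives a barrier in free energy (low modes after Grimme, 1 M) above the reactant at its lowest located minimum at PBE0-D3(BJ)/def2-SVP//B3LYP-D3(BJ)/def2-SVP in the gas phase that comes to 32.6 kcal/mol. The blind forecast of 33.0 kcal/mol for the barrier in free energy (low modes after Grimme, 1 M) above the reactant at its lowest located minimum at PBE0-D3(BJ)/def2-SVP//B3LYP-D3(BJ)/def2-SVP in the gas phase lies 0.4 kcal/mol over the calculated value and counts as a hit. And what separates the two ends of the step? Between them stands a reaction energy in free energy (low modes after Grimme, 1 M) between the separate, relaxed molecules of the two sides at PBE0-D3(BJ)/def2-SVP//B3LYP-D3(BJ)/def2-SVP in the gas phase that comes to -6.4 kcal/mol.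

A height leaves the geometry open. How long is each breaking bond at the top? Take the bond at C1, with C1-C3 at 1.57 Å at the reactant end of the path and C1-C3 at 2.11 Å at the transition state. The forecast of 2.20 Å for C1-C3 is 0.09 Å longer than the calculated value and counts as a hit. Now the bond at C8, which the optimised structures give as C8-C4 at 1.57 Å at the reactant end of the path and C8-C4 at 2.09 Å at the transition state. The forecast of 2.30 Å for C8-C4 is 0.21 Å longer than the calculated value. Set side by side, C1-C3 at the transition state, 2.11 Å, and C8-C4, 2.09 Å, are about the same.

Lengths still leave open how much bonding remains, and a sceptic wants that too. Charges are IAO charges and bond orders are Wiberg bond orders in the IAO basis, at B3LYP-D3(BJ)/def2-SVP. The two breaking bonds show a C1-C3 bond order of 0.47 at the transition state and a C8-C4 bond order of 0.49. What of the bonds around the ring? The structure at the top has a C1-C9 bond order of 1.22, a C1-C10 bond order of 1.21 and a C6-C8 bond order of 1.17. The remaining ring bonds come with a C8-C11 bond order of 1.21, a C9-C6 bond order of 1.60 and a C11-C10 bond order of 1.67. And the link between the two leaving carbons? It stands with a C4-C3 bond order of 1.42.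

Do the leaving carbons carry charge? The reactant has -0.23 e on C4 at the reactant end of the path and -0.23 e on C3. At the top of the path the same two atoms have -0.27 e on C4 at the transition state and -0.27 e on C3.

One snapshot at the top cannot show how the path gets there, so the path itself has to be asked. The path runs in one stage, and along the path C1-C3 and C8-C4 change together. At the transition state, C1-C3 and C8-C4 are about equally far along. Where, finally, does the top lie between the two ends? C1-C3 stands at 51% of its change in bond order at the transition state, and C8-C4 stands at 49% of its change in bond order. The two breaking bonds have made 50% of their change in bond order on average. The blind forecast that the transition state would be early does not hold: this is a central transition state.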